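`N[c:2]1[c:9](O)[n:7][n:4][nH:8]1`

Student: If I draw a bond across this triazole ring from C2 to N4, how high does the path go, and where along it does the top lie?

Look at the drawing. The reactant `N[c:2]1[c:9](O)[n:7][n:4][nH:8]1` is a ring of five atoms. C2 carries an amino group, and its ring neighbours are C9 and N8. C9 carries a hydroxyl group and is bonded on its other side to N7. N8 bears a hydrogen and is bonded to N4, and N4 is bonded to N7. So C2 and N4 are both attached to N8, with no bond between them as drawn. In the product `N[C:2]12[N:4]([N:7]=[C:9]1O)[NH:8]2` the bond C2-N4 forms. That gives a small ring made of C2, N4 and N8, fused along the new bond to a ring of four atoms made of C2, N4, N7 and C9. No bond breaks in the drawings. In the product C9 and N7 are drawn with a double bond between them, and C2 has four single bonds.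

What would one expect from these structures alone? The forecaster reasoned that the delocalised ring of the reactant would be given up entirely. It reasoned also that the two small fused rings would be expensive, and that the adjacent nitrogens of the smallest ring would have their lone pairs pushed close. The forecaster thought the amino and hydroxyl groups could offer only slight compensation. The barrier was therefore expected to be very large. The forecaster argued that a product lying so high above the reactant should have a transition state that looks like it, with the new bond almost at bonding distance. The forecaster pictured the closure as a single event, with no intermediate and no separate rearrangement, so that the path would run in one stage.

Now follow the path. Two conventions are needed: barriers are counted from the minimum at the reactant end of the path; unless something else is named they are given in electronic energy, in the gas phase, at B3LYP-D3(BJ)/def2-SVP, and bond orders are Wiberg bond orders in the IAO basis and charges are IAO charges.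

Watch the distance between C2 and N4 near the start of the stretch: at 3% of the stretch of the path in which the bonds change the electronic energy at B3LYP-D3(BJ)/def2-SVP in the gas phase is 90.5 kcal/mol above the minimum at the reactant end of the path, with C2-N4 at 2.01 Å (bond order 0.23). Where is the top? In the calculation the transition state comes at 18% of the stretch of the path in which the bonds change. Its height comes out as a barrier of 92.1 kcal/mol in electronic energy above the minimum at the reactant end of the path at B3LYP-D3(BJ)/def2-SVP in the gas phase. A single-point energy on the same geometry gives a barrier of 89.2 kcal/mol in electronic energy above the minimum at the reactant end of the path at ωB97M-V/def2-TZVP//B3LYP-D3(BJ)/def2-SVP in the gas phase.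

Beyond the top, keep your eye on the same pair of atoms and on the energy: at 52% of the stretch of the path in which the bonds change the electronic energy at B3LYP-D3(BJ)/def2-SVP in the gas phase is 86.7 kcal/mol above the minimum at the reactant end of the path, with C2-N4 at 1.77 Å (bond order 0.65).

That leaves the three things the forecaster committed to. On the height, the blind forecast of 68.0 kcal/mol for the barrier in electronic energy above the minimum at the reactant end of the path at B3LYP-D3(BJ)/def2-SVP in the gas phase lies 24.1 kcal/mol under the calculated value. As for where the saddle point sits, the blind forecast that the transition state would be late does not hold: judged by how far the bond changes have come, the transition state is early. The forecast that the path would run in one stage holds: along the path the bonds change in one stage.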